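In `Clc1ccccc1-[c:9]1[n:2][n:5][n:4](-c2ccccc2)[n:6]1>>Clc1ccccc1[C:9]#[N+:6][N-:4]c1ccccc1.[N:2]#[N:5]`, the bonds that have to break are C9-N2 and N4-N5, and the bonds that gain order are C9-N6 and N5-N2, each a triple bond in the products. As drawn, from left to right, this step is a loss of dinitrogen from a 2,5-disubstituted tetrazole to a nitrile imine.

The reactant holds one five-membered ring, made of one carbon and four nitrogens. Going round it, C9 is bonded to N2, N2 to N5, N5 to N4, N4 to N6, and N6 back to C9. The ring carbon C9 bears a phenyl ring with chlorine on the carbon next to the point of attachment. N4 bears an unsubstituted phenyl ring. N2, N5 and N6 carry no substituent. The two substituted atoms, C9 and N4, stand across the ring from each other, separated by N6 on one side and by N2 and N5 on the other. The reactant is neutral, with no formal charge drawn on any ring atom.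

Breaking C9-N2 and N4-N5 cuts the ring into two fragments: one holds N2 and N5, the other C9, N6 and N4 with both aryl groups. The chlorine atom and the two aryl rings take no part in any bond that changes. The ring is gone in the products. The fragment with N2 and N5 is dinitrogen. The other is an open chain of C9, N6 and N4: C9 is triple-bonded to N6, N6 carries a formal positive charge, and N4, still bearing its phenyl ring, carries a formal negative charge.

Geometries from B3LYP-D3(BJ)/def2-SVP; on them electronic energies in the gas phase, barriers from the reactant at its lowest located minimum. At M06-2X/def2-TZVP this step's barrier is 43.8 kcal/mol, at ωB97M-V/def2-TZVP 45.6 kcal/mol: a move by +1.8 kcal/mol. The class's own record, 171 steps computed alike: a median move of +1.3 kcal/mol, eight of ten from +0.7 kcal/mol to +1.8 kcal/mol: this step lies at the upper edge of that span. In eight of ten or more of these steps the class's median, added to the barrier at M06-2X/def2-TZVP, gave the barrier at ωB97M-V/def2-TZVP to within 0.6 kcal/mol: on a next step of the class computed alike allow for that much. This step's own sum, 45.1 kcal/mol, misses its barrier at ωB97M-V/def2-TZVP by 0.5 kcal/mol: within the allowance; taken as it is, the barrier at M06-2X/def2-TZVP misses that at ωB97M-V/def2-TZVP by 1.8 kcal/mol; this step is one of the 171 steps counted.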